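`C1CC[CH:9]=[N+:8]([O-:1])C1.CCC[C:3]#[N:4]`

Two bonds have to be made on this board, C9-N4 and O1-C3, and we draw none as broken outright. We write the step out in full: `C1CC[CH:9]=[N+:8]([O-:1])C1.CCC[C:3]#[N:4]>>CCC[C:3]1=[N:4][C@@H:9]2CCCC[N:8]2[O:1]1`. The step drawn here, read from left to right, is a 1,3-dipolar cycloaddition of a nitrone to a cyano group.

Let us take the partners in turn, marker in hand. In `[O-:1][N+:8]1=[CH:9]CCCC1` we have a six-membered ring. Its one nitrogen is N8, which bears the formal positive charge; O1 is bonded to N8 and bears the formal negative charge, and C9 is joined to N8 by a double bond. In `CCC[C:3]#[N:4]` a propyl chain ends at C3, and C3 is tied to N4 by a triple bond. Each partner brings two atoms to the new bonds: O1 and C9 from the ring, C3 and N4 from the cyano group.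

Now the right-hand side, `CCC[C:3]1=[N:4][C@@H:9]2CCCC[N:8]2[O:1]1`. Here O1 is bonded to C3 and C9 is bonded to N4. The atoms O1, N8, C9, N4 and C3 make up a new ring, and this new ring shares C9-N8 with the old one. C9-N8 drops to a single bond, and N4-C3, triple on the left, is drawn double on the right.

That is what the structures tell us, and we turn to the path. For everything that comes, here the level is B3LYP-D3(BJ)/def2-SVP in the gas phase, energies are told in electronic energy and a barrier is measured from the complex of the two partners, save where something else is named. The bond orders are of Wiberg's kind, in the IAO basis and the charges are IAO charges. Along the path the bonds change in one stage.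

We put our eye on the gap between C9 and N4 and the gap between O1 and C3. At 24% of the stretch of the path in which the bonds change, the electronic energy at B3LYP-D3(BJ)/def2-SVP in the gas phase is 11.3 kcal/mol above the complex of the two partners, with C9-N4 at 2.41 Å (bond order 0.09), O1-C3 at 2.26 Å (0.13).

Where on the way to C9-N4 and O1-C3 does the transition state lie? In the calculation, the transition state is reached at 57% of the stretch of the path in which the bonds change.

How high does the transition state carrying C9-N4 and O1-C3 stand? The calculation gives an 18.0 kcal/mol barrier in electronic energy above the complex of the two partners at B3LYP-D3(BJ)/def2-SVP in the gas phase. Beside it stands a 17.8 kcal/mol barrier in electronic energy above the complex of the two partners at ωB97M-V/def2-TZVP//B3LYP-D3(BJ)/def2-SVP in the gas phase.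

Judged by C9-N4 and O1-C3, is this transition state early, central or late? Early or late is judged here by the bond orders: on average the two forming bonds have come 40% of their way at the transition state (early under 40%, late over 60%), which makes it central; the place on the way, in per cent of the stretch, is a second measure.

How do C9-N4 and O1-C3 stand further along the path? At 74% of the stretch of the path in which the bonds change, the electronic energy at B3LYP-D3(BJ)/def2-SVP in the gas phase is 12.6 kcal/mol above the complex of the two partners, with C9-N4 at 1.88 Å (bond order 0.63), O1-C3 at 1.66 Å (0.69).

The point at 74% of that stretch is not the path's end: its energy stands 26.5 kcal/mol above the minimum at the product end of the path. The computed step has a reaction energy of -13.9 kcal/mol in electronic energy between the minima at the two ends of the path at B3LYP-D3(BJ)/def2-SVP in the gas phase.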